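Start with what hangs on the reacting atoms in `C/[N:2]=[C:5](\C)[O:3][C:1](=O)c1cccc(Cl)c1`. The nitrogen N2 carries a methyl group and is double-bonded to C5. C5 carries a second methyl group and a single bond to the oxygen O3. O3 is bonded in turn to C1, the carbonyl carbon of a benzoyl group, and the ring of that group has a chlorine meta to the carbonyl. So O3 links two carbons, C5 and C1, and the one carbonyl group in the molecule is the one at C1. N2 and O3 are both bonded to C5, which puts N2 three bonds away from C1.

The product is `C[N:2]([C:5](C)=[O:3])[C:1](=O)c1cccc(Cl)c1`. Reading across the two drawings, the chlorobenzoyl group has left O3 and now stands on N2. N2 ends up bonded to three carbons: its methyl carbon, C5 and C1. O3 is now a plain carbonyl oxygen on C5, part of an acetyl group, and the product is an imide with two carbonyl groups on one nitrogen.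

The bookkeeping is short. One bond forms, N2-C1, and one breaks, O3-C1. C5-O3 rises to a double bond and C5-N2 drops to a single bond. Both of these remain bonds, so C5 keeps the same three neighbours. The atoms are the same on both sides and neither drawing has a formal charge, so this is an isomerisation of one molecule, with no partner and nothing lost. What does it cost to carry the chlorobenzoyl group across from O3 to N2?

No structure was relaxed in a solvent: each number there rests on single points at the gas-phase geometries and is set against the gas phase; energies are electronic, at B3LYP-D3(BJ)/def2-SVP, the barrier counted from the minimum at the reactant end of the path; 0.5 kcal/mol or less counts as about the same. The calculation assigns the transfer of the chlorobenzoyl group from O3 to N2 a barrier of 18.0 kcal/mol in the gas phase. C1 keeps its carbonyl oxygen and its ring in both drawn structures. In the conductor-like model acetonitrile lowers the barrier by 1.6 kcal/mol and toluene lowers it by 0.8 kcal/mol. In SMD acetonitrile lowers the barrier by 1.6 kcal/mol and toluene lowers it by 1.4 kcal/mol. N2 and C5 each keep their methyl group in both drawn structures. The two continuum models part most for toluene: SMD gives a barrier 0.6 kcal/mol lower than the conductor-like model. The charges are IAO charges. The labelled atoms are the carbonyl carbon C1, the nitrogen N2, the oxygen O3 between C5 and C1, and the methyl-bearing carbon C5: N2-C1 forms, O3-C1 breaks, C5-O3 rises to a double bond and C5-N2 drops to a single bond. The labelled atoms bear about as much charge, whatever its sign, at the transition state as at the reactant end of the path. Take 100 steps computed alike whose labelled atoms bear about as much charge, signs aside, at the transition state: acetonitrile in the conductor-like model lowers the barrier in 51 of them, leaves it about the same in 33 and raises it in 16; this step is among the 51 with the lower barrier; in SMD acetonitrile lowers this step's barrier.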